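Notes to self on `O[C@@H:8]1CC/[C:1]1=[N:2]/[OH:4]>>O[CH2:8]CC[C:1]#[N+:2][O-:4]`. On seeing the structures, the forecaster thought of a fragmentation of the small ring with a hydrogen handed over inside it. Before going on with that reasoning, here is what the drawing says. The reactant `[OH:4]/[N:2]=[C:1]1/CC[C@H:8]1O` is a four-membered carbon ring. C1 is a ring carbon and carries the oxime group through a double bond to N2. N2 is bonded to O4, and O4 bears H4. C8 is the ring neighbour of C1 and carries a hydroxyl group. The product `[O-:4][N+:2]#[C:1]CC[CH2:8]O` is an open chain with a nitrile oxide group at the C1 side and the alcohol carbon C8 at the other side. Between the two drawings C1-C8 breaks, O4-H4 breaks and C8-H4 forms. The reacting atoms H4, O4, N2, C1 and C8 form a ring of five atoms at the transition state.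

Now the reasoning toward the barrier. The forecaster argued that a ring of five atoms would be a tight frame for handing over a hydrogen, and that this should add to the cost. The forecaster reasoned that opening the four-membered ring should give energy back, and that the nitrile oxide unit would be a good enough group to help. It thought that the hydroxyl group on C8 might help slightly by supporting negative character on that carbon. The barrier was guessed by weighing these effects against one another.

For the geometry, the forecaster pictured the hydrogen caught between its two partners. The bond to O4 was expected to be clearly stretched, and the bond to C8 was expected to be noticeably long. The forecaster reasoned that a carbon should be a poorer acceptor for a proton than an oxygen, so the hydrogen should sit closer to O4 than to C8. The forecaster concluded that the transition state would be central.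

The energies at B97-D3/def2-mSVP are electronic energies in the gas phase, each side as the set optimised it: the energies and the saddle point come from the data set of Grambow, Pattanaik and Green, which checked that the motion of the imaginary mode fits the bonds that change and reports no path followed down from the saddle point. Ours, at B3LYP-D3(BJ)/def2-SVP on the set's geometries, are the bond orders (Wiberg, IAO basis), the IAO charges and any energy named at that level.

Geometry comes ahead of energies. For reference, the optimised structures have O4-H4 at 0.98 Å in the reactant and C8-H4 at 1.11 Å in the product. The hydrogen's new partner is C8, and the saddle point shows C8-H4 at 1.42 Å at the transition state. On that length: the forecast of 1.45 Å for C8-H4 came out 0.03 Å too long, which counts as a hit. The old partner is O4, and the same structure has O4-H4 at 1.35 Å. The forecast of 1.20 Å for O4-H4 came out 0.15 Å too short, which counts as a hit. For the ring bond I note C1-C8 at 1.53 Å in the reactant beside C1-C8 at 2.07 Å at the transition state.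

Next question: how far has each bond come in bond order? For the two bonds to H4, C8-H4 has made 51% of its change in bond order, and O4-H4 has made 52% of its change in bond order. The calculation's own comparison of these two: O4-H4 and C8-H4 are about equally far along at the transition state. For the ring bond, C1-C8 has made 62% of its change in bond order at the transition state. Across the set, the three forming and breaking bonds have made 55% of their change in bond order on average, and the analysis also returns a synchronicity of 0.93 at the transition state. The two bonds that change only in order show an N2-C1 bond order of 2.05 at the transition state and an O4-N2 bond order of 1.21. As for the look of the saddle point, the blind forecast that the transition state would be central holds: this is a central transition state.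

A quick note on charges for the hydrogen and its acceptor. H4 goes with H4 with a charge of 0.37 e in the reactant and H4 with a charge of 0.20 e at the transition state. For the carbon, the values are C8 with a charge of 0.08 e in the reactant and C8 with a charge of -0.05 e at the transition state.

Energies close these notes. The two sides are separated by a reaction energy that comes to -4.7 kcal/mol. The way back has a 61.8 kcal/mol reverse barrier above the product. In the forward direction the data set has a barrier above the reactant that comes to 57.1 kcal/mol. Set against this number, the blind forecast of 43.0 kcal/mol for the barrier came out 14.1 kcal/mol too low.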